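`C[C@@H:3]1[CH:1]=[C:9](c2ccccc2)[O:6]1>>C/[CH:3]=[CH:1]/[C:9](c1ccccc1)=[O:6]`

`CN(C)C(=O)[C:9]1=[CH:1][C@@H:3](C)[O:6]1>>CN(C)C(=O)[C:9](/[CH:1]=[CH:3]/C)=[O:6]`

The pair shown is made of two reactions of a single class: from left to right as drawn, a four-electron ring opening of a 2H-oxete each time.

The phenyl member and the dimethylcarbamoyl member share the same core on the left-hand side: a four-membered ring of one oxygen atom and three carbon atoms, with one carbon-carbon double bond in it. The ring atoms in sequence are O6, C3, C1 and C9; the double bond joins C9 to C1, and C3 carries a methyl group. The right-hand side of each member is an open-chain ketone, in which O6 is attached to C9 alone. Between the two sides, for both members, O6-C3 breaks and the ring is gone. C9-C1 drops to a single bond. C1-C3 rises to a double bond, and O6-C9 rises to a double bond. The right-hand side has no link between two atoms that were unconnected on the left-hand side. The one group that is changed stands on C9: a phenyl ring in the phenyl member, and in the dimethylcarbamoyl member a dimethylcarbamoyl group attached through its carbonyl carbon. On each side, this group sits directly on an atom whose bonds change: on a ring carbon at the left, on the ketone carbon at the right.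

Reaction energies are ranked with their signs, the more negative being the lower, and not ranked at 1.0 kcal/mol or less apart; the same structures, optimised at B3LYP-D3(BJ)/def2-SVP, are used for both kinds of energy, and the harmonic frequencies come from that level; the level B3LYP-D3(BJ)/def2-SVP and the gas phase are common to the four reaction energies; either member's reaction energy is a difference between the reactant and the product, each at its lowest located minimum: right-hand side less left-hand side; each free energy is that of ideal gases at 1 atm and 298.15 K. The phenyl member's reaction energy in electronic energy amounts to -26.4 kcal/mol, the dimethylcarbamoyl member's to -27.5 kcal/mol; the difference comes to 1.1 kcal/mol, and the lower value belongs to the dimethylcarbamoyl member. The reaction energies in free energy are -28.0 kcal/mol (the phenyl member) and -28.7 kcal/mol (the dimethylcarbamoyl member): a difference of 0.7 kcal/mol, too close to call. The difference, the dimethylcarbamoyl member's reaction energy less the phenyl member's, is itself a reaction energy: that of a formal exchange, the dimethylcarbamoyl member's reaction run forwards and the phenyl member's run backwards. From electronic energy to free energy, -1.6 kcal/mol is the shift of the phenyl member's reaction energy and -1.2 kcal/mol that of the dimethylcarbamoyl member's; the difference reads -1.1 kcal/mol in electronic energy and -0.7 kcal/mol in free energy and so changes by 0.4 kcal/mol. Within the class (368 counted pairs from 264 reactions), 0.4 kcal/mol is the median size of a difference's change, 1.4 kcal/mol that of a reaction energy's shift; in eight pairs out of ten the change is 0.7 kcal/mol or less; for the 303 pairs that can be ranked in electronic energy, the ranking in free energy is the same in 290, reversed in none and too close to call in 13; this pair was itself counted. Given a further pair from this class, estimate the difference in free energy by the one in electronic energy; eight times out of ten the two lie within 0.7 kcal/mol; the ranking is kept in 290 of 303 ranked pairs; one reaction energy alone shifts by 1.4 kcal/mol in the median, at least double the 0.4 kcal/mol of a difference; the accuracy of the harmonic treatment is not what these counts test. For this pair the rule is off by 0.4 kcal/mol, a miss within the 0.7 kcal/mol that covers eight pairs in ten; in electronic energy the lower reaction energy belongs to the dimethylcarbamoyl member; in free energy the call is too close.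

How often such an estimate holds was counted on some computed cases of the class; for further cases it may hold less often.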